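Which bonds have to be made and which have to change in the step `COC(=O)[N-:1]/[N+:9](C)=[N:6]/C.N#CC[CH:4]=[CH2:8]>>COC(=O)[N:1]1[N:9](C)[N:6](C)[C@@H:4](CC#N)[CH2:8]1`, and what barrier does the calculation give for it?

The bonds to be made are N6-C4 and N1-C8; N6-N9 drops to a single bond, C4-C8 drops to a single bond, and no bond is broken outright. The step drawn here, read from left to right, is a 1,3-dipolar cycloaddition of an azimine to an alkene.

The azimine `C/[N:6]=[N+:9](\C)[N-:1]C(=O)OC` is an open chain of three nitrogen atoms, N1, N9 and N6. N1 is a terminal nitrogen with a formal negative charge, and it carries the methoxycarbonyl group, whose carbonyl carbon is bonded directly to it. N9 is the central nitrogen with a formal positive charge; it carries a methyl group and is joined to N1 by a single bond and to N6 by a double bond. N6 is the other terminal nitrogen and carries a methyl group of its own. The alkene `[CH2:8]=[CH:4]CC#N` is uncharged, and its double bond lies between C4 and C8. C8 is a methylene end with two hydrogens. C4 bears one hydrogen and a cyanomethyl group, a methylene that carries the cyano group. The nitrogen with the methoxycarbonyl group, N1, therefore meets the methylene end C8, and the methyl-bearing terminus N6 meets the substituted carbon C4. The saddle point of this step has the endo shape. In the product `COC(=O)[N:1]1[CH2:8][C@H:4](CC#N)[N:6](C)[N:9]1C`, N1, N9, N6, C4 and C8 make up a new five-membered ring with three adjacent nitrogen atoms and no formal charge, and C4 is a stereocentre that bears the cyanomethyl group.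

Electronic energies in the gas phase, barriers from the separated molecules; both levels on geometries from B3LYP-D3(BJ)/def2-SVP. At B3LYP/def2-SVP this step's barrier is 13.5 kcal/mol, at B3LYP-D3(BJ)/def2-SVP 3.9 kcal/mol: a move by -9.6 kcal/mol. That move has a median of -10.3 kcal/mol in its class (154 steps computed alike) and runs from -11.6 kcal/mol to -8.5 kcal/mol in eight of ten: this step lies inside that span. Add the class's median to a barrier at B3LYP/def2-SVP: in eight of ten or more of these steps the sum lay within 1.8 kcal/mol of the barrier at B3LYP-D3(BJ)/def2-SVP; on a next step of the class allow for as much. For this step too the sum came within the allowance: 3.2 kcal/mol, 0.7 kcal/mol from its barrier at B3LYP-D3(BJ)/def2-SVP. B3LYP-D3(BJ)/def2-SVP puts this step's barrier too low: on the same geometries ωB97M-V/def2-TZVP gives 12.0 kcal/mol.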